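`C[N+:1](=[NH:9])[NH-:5].CC(=O)[C:4]#[CH:3]`

Take N9-C3 and N5-C4: do you find these two bonds on the left of this drawing, or do they have to be made? `C[N+:1](=[NH:9])[NH-:5].CC(=O)[C:4]#[CH:3]>>CC(=O)[C:4]1=[CH:3][NH:9][N:1](C)[NH:5]1`

The step drawn here, read from left to right, is a 1,3-dipolar cycloaddition of an azimine to an alkyne.

You find neither on the left and both on the right: these are the two new bonds, and the drawing has no bond that breaks. What are the molecules? On the left stand two of them. The azimine `C[N+:1](=[NH:9])[NH-:5]` is a chain of three nitrogens, N9, N1 and N5, and the methyl group sits on the middle one, N1. N1 carries the formal plus charge, and N5, at one end, carries the formal minus charge. The alkyne `[CH:3]#[C:4]C(C)=O` has the acetyl group on C4 and a hydrogen on C3. On the right stands one molecule, `CC(=O)[C:4]1=[CH:3][NH:9][N:1](C)[NH:5]1`, with a single ring of five atoms, three of them nitrogen and two of them carbon. What becomes of the multiple bonds? N9-N1 drops to a single bond. C3-C4 drops to a double bond. The product carries no formal charges.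

The two reaction energies told here are taken between the separate, relaxed molecules of the two sides, as the product side's energy less the reactant side's; the level is B3LYP-D3(BJ)/def2-SVP in the gas phase, for geometries and harmonic frequencies too; throughout this class two molecules become one; free energies are for ideal gases at 298.15 K, each species at 1 atm.

This step's reaction energy: -57.8 kcal/mol in electronic energy, -39.8 kcal/mol in free energy; the correction is +18.0 kcal/mol.

By itself the entropy term is +15.3 kcal/mol: of two molecules' translation and rotation only one molecule's is left in the product; zero-point energy and thermal enthalpy make up the other +2.7 kcal/mol of the correction.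

Over 22,021 computed steps of every class in which two molecules become one (up to 28 non-hydrogen atoms), the median of the corrections is +18.1 kcal/mol and four in five fall between +16.1 kcal/mol and +19.7 kcal/mol; where no class is known, add 18.1 kcal/mol to the electronic reaction energy and keep a margin of 2.0 kcal/mol. That margin comes from the classes counted, most of them cycloadditions, and does not hold for every class: many steps that join two molecules add only about 15 kcal/mol.

Set apart as this class, 413 counted steps show a median correction of +17.3 kcal/mol, with +15.5 kcal/mol to +18.9 kcal/mol for four in five; this step's own correction lies inside that range.

The class's rule gives a further step's reaction energy in free energy as its electronic reaction energy plus 17.3 kcal/mol, give or take 1.8 kcal/mol (how far that range reaches from its median); neither margin says how accurate a reaction energy is at this level: each measures the spread of the correction.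

For this step the count of molecules alone leads to -39.7 kcal/mol, the calculation to -39.8 kcal/mol: a gap of 0.1 kcal/mol, inside the count's margin of 2.0 kcal/mol.

The class's rule on this step: -57.8 kcal/mol plus 17.3 kcal/mol gives -40.5 kcal/mol, 0.7 kcal/mol from the computed -39.8 kcal/mol, inside the class's margin of 1.8 kcal/mol; the nearer estimate is the coarser one. B3LYP-D3(BJ)/def2-SVP puts this step's electronic reaction energy too low: on the same geometries ωB97M-V/def2-TZVP gives -55.8 kcal/mol.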